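Start with what sits on and next to the reacting atoms in `CS[C:6](=[S:4])[O:8][C@@H:2](C=O)[CH3:3]>>CS[C:6]([SH:4])=[O:8].O=C[CH:2]=[CH2:3]`. As drawn, from left to right, this step is a Chugaev elimination. The reactant `CS[C:6](=[S:4])[O:8][C@H:2]([CH3:3])C=O` is a xanthate ester. Its thione sulfur S4 is double-bonded to C6, and C6 also carries a methylthio group and the single-bonded oxygen O8. O8 leads on to C2, a stereocentre that bears one hydrogen, a formyl group and the methyl carbon C3. H3 is one of the three hydrogens on that methyl group. The formyl group stands directly on the carbon attached to O8, and the hydrogen that moves sits on the neighbouring carbon, C3. The methylthio group on C6 and the formyl group on C2 stay on their carbons from one side of the arrow to the other. Two bonds break, H3-C3 and C2-O8, and one forms, H3-S4. The reactant therefore comes apart into two molecules. At the saddle point the reacting atoms S4, C6, O8, C2, C3 and H3 form a ring of six atoms. In `CS[C:6](=[O:8])[SH:4]`, O8-C6 rises to a double bond, C6-S4 drops to a single bond, and S4 now bears the former H3 as a thiol. In `[CH2:3]=[CH:2]C=O`, acrolein, C3-C2 rises to a double bond, with the formyl group still on C2 and C3 now a methylene end. Geometries from B3LYP-D3(BJ)/def2-SVP; on them electronic energies in the gas phase, barriers from the reactant at its lowest located minimum. Between B3LYP-D3(BJ)/def2-SVP and ωB97M-V/def2-TZVP this step's barrier moves by +7.1 kcal/mol: from 37.7 kcal/mol to 44.8 kcal/mol. Among the 105 steps of its class computed alike the median move is +6.2 kcal/mol; between +5.3 kcal/mol and +7.5 kcal/mol lie eight of ten: this step lies inside that span. Add the class's median to a barrier at B3LYP-D3(BJ)/def2-SVP: in eight of ten or more of these steps the sum lay within 1.3 kcal/mol of the barrier at ωB97M-V/def2-TZVP; on a next step of the class allow for as much. For this step the sum is 43.9 kcal/mol and the barrier at ωB97M-V/def2-TZVP 44.8 kcal/mol: 0.9 kcal/mol apart, within the allowance; with nothing added the two barriers lie 7.1 kcal/mol apart; this step is itself among the 105 steps counted.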